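Student: How do I work out what this fragmentation costs, and what its saddle point looks like, when all I have is the drawn structures?

Here is the problem in full. Take the reaction `C=[C:8](C)/[CH:9]=[CH:6]\[C:1](C)(C)[CH3:7]>>C[C:1](C)=[CH2:7].C=[CH:8]C.[CH:9]#[CH:6]`, in which one branched diene gives three molecules. Unless something else is named, an energy here is an electronic energy at B3LYP-D3/TZVP in the gas phase, and a barrier is counted from the reactant as the data set optimised it on its own. The energies are the RGD1 data set's own, at B3LYP-D3/TZVP; the set assigned the saddle point to this reaction with a trained classifier and reports no path followed from it at a DFT level; bond orders and charges are ours, at B3LYP-D3(BJ)/def2-SVP on the data set's geometries. Asked for are the barrier and the reaction energy.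

Tutor: Let us read the reactant. C1 is the quaternary carbon of the tert-butyl group; it carries the methyl carbon C7, and C7 carries H7. C1 is also bonded to C6, C6 is double-bonded to C9, and C9 is bonded to C8, the substituted carbon of the isopropenyl group. Now read the products. C1 and C7 sit in `[CH2:7]=[C:1](C)C`, C8 and H7 sit in `C=[CH:8]C`, and C6 and C9 are the two carbons of `[CH:9]#[CH:6]`. So C7-H7 breaks, C1-C6 breaks and C8-C9 breaks, while C8-H7 forms. C1-C7 rises to a double bond, and the double bond between C6 and C9 becomes a triple bond. Count the atoms involved: C1, C7, H7, C8, C9, C6, and round to C1 again. The reacting atoms form a ring of six.

That leaves the open questions. Where does H7 stand between its two carbons at the saddle point? How far apart are the carbon atoms at either side of the acetylene unit? How far has each bond changed, and how evenly? How high is the barrier?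

On the geometry, the calculation gives lengths of 1.17 Å for C8-H7 and 1.61 Å for C7-H7 and 2.04 Å for C1-C6 and 2.11 Å for C8-C9 at the transition state.

For how far the bonds have changed, a definition is needed: the bond orders are of Wiberg's kind, in the IAO basis and the charges are IAO charges, at B3LYP-D3(BJ)/def2-SVP on the data set's geometries. For the hydrogen transfer the calculation gives C8-H7 with a bond order of 0.69 at the transition state and C7-H7 with a bond order of 0.23. For the carbon skeleton it gives C1-C6 with a bond order of 0.44 and C8-C9 with a bond order of 0.35. The bonds that gain order appear as C1-C7 with a bond order of 1.42 and C6-C9 with a bond order of 2.42. As shares of the whole change: C8-H7 has made 74% of its change in bond order, and C7-H7 has made 76% of its change in bond order. For the carbon skeleton, C1-C6 has made 55% of its change in bond order, and C8-C9 has made 65% of its change in bond order. Comparing the hydrogen transfer with the bond at the quaternary carbon: at the transition state, C8-H7 is further along than C1-C6, and C7-H7 is further along than C1-C6 at the transition state. How evenly do the bonds change? The calculation gives a synchronicity of 0.93 at the transition state. Where does the saddle point lie between the two sides? Here the four forming and breaking bonds have made 67% of their change in bond order on average at the transition state, and this is a late transition state.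

Now the energies. What does this exchange of bonds cost? The calculation gives a 110.5 kcal/mol barrier in electronic energy at B3LYP-D3/TZVP in the gas phase (above the reactant as the data set optimised it on its own). For the balance between the two sides it gives a 57.4 kcal/mol reaction energy in electronic energy at B3LYP-D3/TZVP in the gas phase (between the molecules of the two sides, each as the data set optimised it on its own). For the way back, the three molecules meet a reverse barrier in electronic energy at B3LYP-D3/TZVP in the gas phase (above the separate products, each as the data set optimised it on its own) that comes to 53.1 kcal/mol.

In short: a barrier of 110.5 kcal/mol in electronic energy at B3LYP-D3/TZVP in the gas phase (above the reactant as the data set optimised it on its own); a reaction energy of 57.4 kcal/mol in electronic energy at B3LYP-D3/TZVP in the gas phase (between the molecules of the two sides, each as the data set optimised it on its own).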